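`[N-:8]=[N+:2]=[O:1].CCC(=O)[C:9](C)=[CH2:6]`

Start with the bonds you have to make and break: O1-C6 and N8-C9 are the two to make, and you read them straight off the drawing, `[N-:8]=[N+:2]=[O:1].CCC(=O)[C:9](C)=[CH2:6]>>CCC(=O)[C@@:9]1(C)[N:8]=[N:2][O:1][CH2:6]1`. The step drawn here, read from left to right, is a 1,3-dipolar cycloaddition of nitrous oxide to an alkene.

What do you find on the left? Nitrous oxide is a chain of three atoms, N8, N2 and O1, with a negative charge on N8, a positive charge on N2 and a double bond between N2 and O1. Its partner is a ketone: the carbonyl carbon carries an ethyl group on one side and the alkene carbon C9 on the other. What sits at the two alkene carbons? C9 also bears a methyl group, and C6 is a methylene end with two hydrogens.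

And what has to break? No atom loses a partner here. O1-N2 drops to a single bond, C6-C9 drops to a single bond, and the two charges are gone.

What do you get on the right? One molecule, with a ring of five atoms: C9, N8, N2, O1 and C6. C9 now has four neighbours, N8, C6, the methyl carbon and the carbonyl carbon, and the product is drawn with one definite configuration at that centre.

The geometries come from B3LYP-D3(BJ)/def2-SVP and stay the same at both levels; a reaction energy is the difference between the separate, relaxed molecules of the two sides; electronic energies in the gas phase are used throughout. From B3LYP-D3(BJ)/def2-SVP to ωB97M-V/def2-TZVP this step's reaction energy goes from -5.1 kcal/mol to -9.8 kcal/mol, a shift of -4.7 kcal/mol. Over 284 counted steps of this class, the median shift is -4.8 kcal/mol, with eight of ten between -6.0 kcal/mol and -3.9 kcal/mol; this step, one of those counted, lies inside that span. With a further step of this class in hand, the reaction energy at ωB97M-V/def2-TZVP is estimated as the one at B3LYP-D3(BJ)/def2-SVP less 4.8 kcal/mol, usually to within 1.2 kcal/mol, that span's farthest reach from its median; the margin tells how well the one level can stand in for the other in this class, not how accurate either is. Applied to this step, the rule turns -5.1 kcal/mol into -9.9 kcal/mol (less 4.8 kcal/mol), against -9.8 kcal/mol at ωB97M-V/def2-TZVP; the two values lie 0.1 kcal/mol apart, inside the margin; if the 4.8 kcal/mol is left out, the gap comes to 4.7 kcal/mol.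

How often such an estimate holds was counted on some computed cases of the class; for further cases it may hold less often.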